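The question is which bonds change in the step `N#CC[N+:3]([B-:8](F)(F)[CH2:5][CH:1]=[CH2:6])=[CH2:4]>>N#CC[N:3]([B:8](F)F)[CH2:4][CH2:6][CH:1]=[CH2:5]` and what barrier the calculation gives for it.

In the reactant, N3 bears the cyanomethyl group, is double-bonded to the methylene carbon C4 and is single-bonded to B8; N3 carries a formal positive charge and B8 a formal negative charge. Beyond N3, B8 bears two fluorine atoms and the methylene carbon C5. C5 is bonded to C1, and C1 is double-bonded to the terminal methylene carbon C6.

As drawn, from left to right, this step is a transfer of the allyl group from boron to the imine carbon within the adduct of an allylborane with an imine, over a ring of six, giving an aminoborane.

The new bond is C6-C4, joining two carbons that each bear two hydrogens as drawn, and C5-B8 breaks. N3-C4 drops to a single bond, C6-C1 drops to a single bond, and C1-C5 rises to a double bond. In the product, neither N3 nor B8 bears a formal charge, and N3 carries a chain of four carbons, running C4, C6, C1, C5, with C5 as its terminal methylene carbon.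

A barrier is counted from the reactant at its lowest located minimum; every barrier here is an electronic energy at B3LYP-D3(BJ)/def2-SVP; nothing was optimised in a solvent model: the gas-phase geometries are kept, and the energy in such a model is computed on them as they are. The transition state computed for this step is a boat. For this step the calculation gives a barrier of 10.3 kcal/mol in the gas phase and of 12.2 kcal/mol in a conductor-like polarizable continuum model of acetonitrile, and the shift is +1.9 kcal/mol. Taking the 81 counted steps of the class together, the same change of medium shifts the barrier by +2.1 kcal/mol in the median, and by +0.9 kcal/mol to +3.2 kcal/mol in eight of ten; this step is one of the counted; it lies within that span. As for a further step of this class, add 2.1 kcal/mol to its barrier in the gas phase to estimate the one in the conductor-like model of acetonitrile, in most cases within 1.2 kcal/mol, the farthest that the span runs from its median; such a margin leaves the continuum model's own error aside; at 1.2 kcal/mol the margin is over half of the median's 2.1 kcal/mol: the rule says which way the barrier shifts rather than how far. With this step's own numbers the rule reads 10.3 kcal/mol plus 2.1 kcal/mol, or 12.4 kcal/mol; in the conductor-like model of acetonitrile the calculation finds 12.2 kcal/mol; the two lie 0.2 kcal/mol apart, inside the margin; with nothing added the gap would be 1.9 kcal/mol.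

How often such an estimate holds was counted on some computed cases of the class; for further cases it may hold less often.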